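The bonds to be made and broken are read from the labelled atoms of the reaction as drawn: `[CH:8]#[N+:9][CH2-:7].C[C:4]#[C:2]Cc1ccccc1>>C[C:4]1=[C:2](Cc2ccccc2)[CH2:7][N:9]=[CH:8]1`. The step drawn here, read from left to right, is a 1,3-dipolar cycloaddition of a nitrile ylide to an alkyne. Two bonds form, C8-C4 and C7-C2, and no bond breaks; each new bond joins one end of the ylide to one end of the alkyne. The left side holds two molecules. One is the nitrile ylide `[CH:8]#[N+:9][CH2-:7]`, a chain of three atoms in which N9 carries the formal positive charge and C7 the formal negative charge. The other is the alkyne `C[C:4]#[C:2]Cc1ccccc1`, with its triple bond between C4 and C2. The right side holds one uncharged molecule, `C[C:4]1=[C:2](Cc2ccccc2)[CH2:7][N:9]=[CH:8]1`, built on a five-membered ring of four carbons and one nitrogen. C4-C2 is a double bond in that product, and the carbon-nitrogen triple bond of the ylide is a double bond there too. The alkyne end that bears the methyl group is C4, the partner of C8. The alkyne end that bears the benzyl group is C2, the partner of C7. At the ylide, C8 carries one hydrogen and C7 carries two.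

Each reaction energy is the difference between the separate, relaxed molecules of the two sides: what the product side has, less what the reactant side has; the class is one in which two molecules become one; the geometries, the harmonic frequencies and the energies all come from one level, B3LYP-D3(BJ)/def2-SVP in the gas phase; each species counts as an ideal gas at 1 atm, 298.15 K. The correction of this step is +19.2 kcal/mol: its reaction energy is -90.9 kcal/mol in electronic energy and -71.7 kcal/mol in free energy. Two molecules end as one, so free motion has turned into vibration: the entropy term alone comes to +14.8 kcal/mol; the rest of the correction, +4.4 kcal/mol, is zero-point energy and thermal enthalpy. Taking every class together, over 22,021 computed steps in which two molecules become one, none larger than 28 non-hydrogen atoms, the correction has a median of +18.1 kcal/mol, and four in five lie between +16.1 kcal/mol and +19.7 kcal/mol; so a step of no known class is estimated by its electronic reaction energy plus 18.1 kcal/mol, with 2.0 kcal/mol as the margin. The margin is too narrow for some kinds of joining, though, whose correction is only about 15 kcal/mol. In this class by itself 296 steps are counted: a median correction of +19.5 kcal/mol, with four in five from +18.7 kcal/mol to +20.5 kcal/mol; this step lies inside that range. To estimate the reaction energy in free energy of a further step of this class, add 19.5 kcal/mol to its electronic reaction energy and allow 1.0 kcal/mol, as far as that range reaches from the median; a margin here is on the correction alone, not on the reaction energy's own accuracy. Worked on this step, the rule by the count of molecules gives -72.8 kcal/mol; computed: -71.7 kcal/mol; 1.1 kcal/mol apart, inside the count's margin of 2.0 kcal/mol. The class's rule on this step: -90.9 kcal/mol plus 19.5 kcal/mol gives -71.4 kcal/mol, 0.3 kcal/mol from the computed -71.7 kcal/mol, inside the class's margin of 1.0 kcal/mol; here the class's rule comes nearer.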